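Start with what is drawn. On the alkyne `C1COC([C:1]#[CH:4])O1`, the inner carbon C1 carries a dioxolane ring, attached through the ring carbon bonded to both oxygens, and the end carbon C4 carries a hydrogen. The partner `[CH2:6]=[N+:9]=[N-:3]` is a chain of three heavy atoms: the methylene carbon C6, the central N9 with the formal plus charge, and the end atom N3 with the formal minus charge. Mapped atom by atom, the step reads `[CH2:6]=[N+:9]=[N-:3].C1COC([C:1]#[CH:4])O1>>C1COC([C:1]2=[CH:4][N:3]=[N:9][CH2:6]2)O1`.

As drawn, from left to right, this step is a 1,3-dipolar cycloaddition of a diazo compound to an alkyne.

Two bonds form: C6-C1 and N3-C4. So the methylene carbon ends up on the carbon with the dioxolane ring, and the end nitrogen on the carbon with the hydrogen. C6-N9 drops to a single bond. C1-C4 is drawn triple on the left and double on the right. At the saddle point the reacting atoms form a ring of five atoms.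

The saddle point and the minima on both sides were optimised at B3LYP-D3(BJ)/def2-SVP; every other level here is a single point on those geometries. How high is the barrier at each level? How large is the reaction energy at each? And how far does each single-point barrier stand from the value at the geometry's own level?

Unless something else is named, barriers are counted from the complex of the two partners and given in electronic energy, in the gas phase, at B3LYP-D3(BJ)/def2-SVP. For the step drawn above, the calculation gives a barrier of 16.7 kcal/mol in electronic energy above the complex of the two partners at B3LYP-D3(BJ)/def2-SVP in the gas phase. The single points come in this sequence: one functional with two basis sets, then a different functional. The first of them has a barrier of 17.6 kcal/mol in electronic energy above the complex of the two partners at M06-2X/6-311+G(d,p)//B3LYP-D3(BJ)/def2-SVP in the gas phase. The second yields a barrier of 18.6 kcal/mol in electronic energy above the complex of the two partners at M06-2X/def2-TZVP//B3LYP-D3(BJ)/def2-SVP in the gas phase. The third comes out with a barrier of 18.6 kcal/mol in electronic energy above the complex of the two partners at ωB97X-D/6-311+G(d,p)//B3LYP-D3(BJ)/def2-SVP in the gas phase.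

Now the reaction energies, in the same sequence, starting from the level of the geometries. There the step has a reaction energy of -51.6 kcal/mol in electronic energy between the minima at the two ends of the path at B3LYP-D3(BJ)/def2-SVP in the gas phase. The first single point has a reaction energy of -52.9 kcal/mol in electronic energy between the minima at the two ends of the path at M06-2X/6-311+G(d,p)//B3LYP-D3(BJ)/def2-SVP in the gas phase. For the second, the calculation yields a reaction energy of -51.5 kcal/mol in electronic energy between the minima at the two ends of the path at M06-2X/def2-TZVP//B3LYP-D3(BJ)/def2-SVP in the gas phase. The third comes out with a reaction energy of -55.8 kcal/mol in electronic energy between the minima at the two ends of the path at ωB97X-D/6-311+G(d,p)//B3LYP-D3(BJ)/def2-SVP in the gas phase.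

The last question is how each single point stands against the geometry's own level, for the barriers, again in the same sequence. For the first single point, from B3LYP-D3(BJ)/def2-SVP to M06-2X/6-311+G(d,p)//B3LYP-D3(BJ)/def2-SVP the barrier, counted from the complex of the two partners, moves by 0.9 kcal/mol: the two values count as about the same; both barriers are in electronic energy in the gas phase. For the second, from B3LYP-D3(BJ)/def2-SVP to M06-2X/def2-TZVP//B3LYP-D3(BJ)/def2-SVP the barrier, counted from the complex of the two partners, rises by 1.9 kcal/mol; both barriers are in electronic energy in the gas phase. For the third, from B3LYP-D3(BJ)/def2-SVP to ωB97X-D/6-311+G(d,p)//B3LYP-D3(BJ)/def2-SVP the barrier, counted from the complex of the two partners, rises by 1.9 kcal/mol; both barriers are in electronic energy in the gas phase.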